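Let us start with what the forecaster could see: the structures, the bonds that change, the level, the medium and what was asked. It could see no number of the calculation. So we put the step on the board as it saw it: `CS[C:2](=[S:1])[O:7][CH2:8][C@@H:3](C)C=O>>CS[C:2]([SH:1])=[O:7].C[C:3](C=O)=[CH2:8]`.

The step drawn here, read from left to right, is a Chugaev elimination.

Take a moment with the drawing. C2 carries S1 through a double bond, O7 through a single bond, and a methylthio group. O7 leads to the methylene carbon C8, and C8 leads to C3, which bears H3, a methyl group and an aldehyde group. On the right-hand side the former H3 sits on S1, O7 is double-bonded to C2, and C3 and C8 share the double bond of the new alkene. So H3-S1 forms, H3-C3 breaks and C8-O7 breaks. C3-C8 rises to a double bond, O7-C2 rises to a double bond, and C2-S1 drops to a single bond. The reacting atoms S1, H3, C3, C8, O7 and C2 form a ring of six atoms.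

What could one say from that alone? The forecaster reasoned that a tertiary carbon next to an aldehyde group would bear partial negative or radical character with ease. It reasoned that the new double bond would gain conjugation with the carbonyl group. The forecaster expected both effects to lower the barrier. The forecaster argued that the carbon-oxygen sigma bond would still have to be largely broken. The forecaster guessed one figure for the barrier from these opposing considerations. The forecaster expected C8-O7 to be stretched at the transition state. The forecaster expected H3-S1 to lie beyond its product value and still be clearly bonding. The forecaster pictured the forming and breaking bonds as evenly advanced, and it concluded that the transition state would be central.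

Now we turn to the calculation, and we begin with the height of the climb. One convention goes on the board before any energy: energies are given in electronic energy at ωB97M-V/def2-TZVP//B3LYP-D3(BJ)/def2-SVP in the gas phase, unless something else is named, and a barrier is counted from the reactant at its lowest located minimum. For this step the calculation gives a 41.0 kcal/mol barrier in electronic energy above the reactant at its lowest located minimum at ωB97M-V/def2-TZVP//B3LYP-D3(BJ)/def2-SVP in the gas phase. The blind forecast of 32.0 kcal/mol for the barrier in electronic energy above the reactant at its lowest located minimum at ωB97M-V/def2-TZVP//B3LYP-D3(BJ)/def2-SVP in the gas phase came out 9.0 kcal/mol too low.

Across the whole step we then have a 7.0 kcal/mol reaction energy in electronic energy between the separate, relaxed molecules of the two sides at ωB97M-V/def2-TZVP//B3LYP-D3(BJ)/def2-SVP in the gas phase.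

What does the saddle point itself look like? The optimised structure has a single imaginary frequency of 927i cm-1, and the path runs in one stage.

Let us walk around the ring, beginning at the hydrogen. On the carbon side we find H3-C3 measuring 1.11 Å at the reactant end of the path and then H3-C3 measuring 1.33 Å at the transition state. On the sulfur side we write down H3-S1 measuring 1.35 Å at the product end of the path and next to it H3-S1 measuring 1.68 Å at the transition state. The forecast of 1.65 Å for H3-S1 came out 0.03 Å too short, which counts as a hit.

Now we come to the oxygen. Here the computed structures have C8-O7 measuring 1.43 Å at the reactant end of the path and C8-O7 measuring 1.93 Å at the transition state. The forecast of 2.05 Å for C8-O7 came out 0.12 Å too long, which counts as a hit.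

One angle belongs beside these distances, and the saddle point has an angle H3-C3-C8-O7 of 3° at the transition state.

What moves in the imaginary mode? Of the stretching of the three forming and breaking bonds in the imaginary mode, H3-C3 makes up 52%. Next on the board, of the stretching of the three forming and breaking bonds in the imaginary mode, H3-S1 makes up 45%. For the remaining bond, of the stretching of the three forming and breaking bonds in the imaginary mode, C8-O7 makes up 2%. Along the path H3-C3 and H3-S1 change together.

Bond orders and charges need a definition before we use them: by bond order is meant the Wiberg bond order in the IAO basis, by charge the IAO charge, at B3LYP-D3(BJ)/def2-SVP. We pair the charges atom by atom. For the oxygen we have -0.29 e on O7 at the reactant end of the path and -0.38 e on O7 at the transition state. For the sulfur we have -0.20 e on S1 at the reactant end of the path and -0.14 e on S1 at the transition state. The travelling hydrogen has 0.16 e on H3 at the reactant end of the path and 0.16 e on H3 at the transition state.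

That leaves the question of how far the bonds have come. At the saddle point we read H3-C3 with a bond order of 0.45, H3-S1 with a bond order of 0.44 and C8-O7 with a bond order of 0.42. The other three ring bonds show C3-C8 with a bond order of 1.27, O7-C2 with a bond order of 1.48 and C2-S1 with a bond order of 1.28. Counted as progress, H3-C3 has covered 50% of the way to its product bond order. Likewise, H3-S1 has covered 45% of the way to its product bond order. And C8-O7 has covered 54% of the way to its product bond order. The three forming and breaking bonds have made 50% of their change in bond order on average. Beside that figure we note a synchronicity of 0.95 at the transition state. The blind forecast that the transition state would be central holds: this is a central transition state.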